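In `Clc1ccc(/[CH:1]=[S+:9]/[O-:5])cc1`, C1 carries one hydrogen and a para-chlorophenyl group and is doubly bonded to S9. S9 bears a formal positive charge and holds O5, which bears a formal negative charge. As drawn, the aryl group and O5 stand trans across that carbon-sulfur double bond. The molecule is a thioaldehyde oxide, and its chain of C1, S9 and O5 carries no substituent beyond the hydrogen and the aryl group on C1. In `FC(F)(F)[C:8]#[CH:7]`, which is trifluoropropyne, a triple bond joins C8 to C7. C8 carries the trifluoromethyl group, and C7 is the terminal carbon with one hydrogen.

The whole change is drawn as `Clc1ccc(/[CH:1]=[S+:9]/[O-:5])cc1.FC(F)(F)[C:8]#[CH:7]>>FC(F)(F)[C:8]1=[CH:7][O:5][S:9][C@@H:1]1c1ccc(Cl)cc1`. The two ends of the chain meet the two ends of the triple bond. C1-C8 forms, joining the carbon with the aryl group to the carbon with the trifluoromethyl group, and O5-C7 forms, joining the oxygen to the hydrogen-bearing end of the triple bond. In the same step, C1-S9 drops to a single bond and C8-C7 drops to a double bond. The formal charges on sulfur and oxygen are absent from the product as drawn.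

That product is `FC(F)(F)[C:8]1=[CH:7][O:5][S:9][C@@H:1]1c1ccc(Cl)cc1`. It is a five-membered ring of one oxygen, one sulfur and three carbons. Going round the ring from the aryl-bearing carbon, the order is C1, C8, C7, O5, S9. C1 is now a stereocentre, drawn as one configuration, and keeps its hydrogen and the para-chlorophenyl group. C8 keeps the trifluoromethyl group, C7 keeps its hydrogen and now also holds the oxygen, and S9 carries no substituent outside the ring.

This reaction's class has a card, which rests on 49 reactions of our own computing; each is, as drawn, a 1,3-dipolar cycloaddition of a sulfine (a thiocarbonyl oxide) to an alkyne, and has a path that joins its two ends; all of them are computed here along the path that bonds the substituted carbon of the alkyne to the carbon end of the dipole, and vary in the group trans to the oxygen on the thiocarbonyl S-oxide's hydrogen-bearing carbon and in the group on the triple bond; the card was counted without this reaction, of which the same holds. The level is ωB97M-V/def2-TZVP//B3LYP-D3(BJ)/def2-SVP in the gas phase, the energies are electronic, and a barrier counts from the separated molecules. Eight of ten barriers of the card lie between 14.8 kcal/mol and 23.4 kcal/mol; the median, 16.8 kcal/mol, is the estimate for this reaction. As an estimate for a member left out, the median of the others has a mean absolute error of 2.6 kcal/mol; for 53% of the members it lies within two kcal/mol. For this reaction the calculation gives a barrier of 14.4 kcal/mol. Against the card's middle eight tenths this barrier lies under the span's lower end. At 2.4 kcal/mol too high, the estimate's miss is about as large as the card's mean error of 2.6 kcal/mol. At the saddle point, C1-C8 measures 2.29 Å to 2.43 Å in eight of ten of the card's reactions; the estimate, their median, is 2.35 Å, the calculated length 2.35 Å, 0.00 Å apart; O5-C7 measures 1.92 Å to 2.09 Å in eight of ten of the card's reactions; the estimate, their median, is 2.02 Å, the calculated length 2.02 Å, 0.00 Å apart. Which of the two forming bonds is the longer, the estimate has right: C1-C8. The saddle point is early, judged by how far the bond changes have come.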